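Which end of this alkyne bonds to sulfur when it meets the nitrile sulfide, and what does the calculation find for each way of joining them?

Good question; let us begin with the drawings. In `CCC[C:6]#[N+:3][S-:8]` the reacting chain runs C6, N3, S8. C6 carries a propyl chain, and S8 carries no group at all. In `[CH:2]#[C:7]C(C)(C)C` the two alkyne carbons also differ: C7 bears a tert-butyl group and C2 bears a hydrogen. Each partner therefore has one end with a group on it and one end without.

Two new bonds must join the partners into a five-membered ring, and the alkyne can be joined either way round. On the first path, called substituted carbon at carbon, C6-C7 forms and S8-C2 forms: `CCC[C:6]#[N+:3][S-:8].CC(C)(C)[C:7]#[CH:2]>>CCC[c:6]1[n:3][s:8][cH:2][c:7]1C(C)(C)C`. In `CCC[c:6]1[n:3][s:8][cH:2][c:7]1C(C)(C)C` the tert-butyl group and the propyl chain stand on neighbouring ring carbons. On the second path, called substituted carbon at sulfur, C6-C2 forms and S8-C7 forms: `CCC[C:6]#[N+:3][S-:8].CC(C)(C)[C:7]#[CH:2]>>CCC[c:6]1[n:3][s:8][c:7](C(C)(C)C)[cH:2]1`. In `CCC[c:6]1[cH:2][c:7](C(C)(C)C)[s:8][n:3]1` the tert-butyl group stands next to sulfur, and C2 with its hydrogen lies between the two groups.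

Here is what one would expect from the structures alone. The forecaster reasoned that the tert-butyl group on C7 would have to pass the propyl chain on C6 on the first path, and that this would raise its barrier noticeably. The forecaster argued that C7 would meet the bare sulfur end on the second path, and that C6 would meet the small hydrogen-bearing C2. The forecaster thought that the matching of orbitals should also lean toward joining S8 to C7. The forecaster expected that the second path would have the lower barrier, and that the gap would be the margin typical of a tertiary alkyl group in a concerted cycloaddition.

For the energies, energies are given in electronic energy at ωB97M-V/def2-TZVP//B3LYP-D3(BJ)/def2-SVP in the gas phase, unless something else is named, and a barrier is counted from the separated molecules. On the matter of the two barriers, the blind forecast that the substituted carbon at sulfur path would have the lower barrier holds: the barrier in electronic energy above the separated molecules at ωB97M-V/def2-TZVP//B3LYP-D3(BJ)/def2-SVP in the gas phase on the substituted carbon at sulfur path, 11.1 kcal/mol, is lower than that on the substituted carbon at carbon path, 16.4 kcal/mol. The blind forecast of 2.5 kcal/mol for the gap by which the substituted carbon at sulfur path would lie below the other, both barriers taken in electronic energy above the separated molecules at ωB97M-V/def2-TZVP//B3LYP-D3(BJ)/def2-SVP in the gas phase, came out 2.8 kcal/mol too small.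

Now let us walk to each transition state and ask how far the new bonds have come. For that question, bond orders are Wiberg bond orders in the IAO basis, at B3LYP-D3(BJ)/def2-SVP. Take the substituted carbon at carbon path first, where the optimised structure has 2.44 Å for C6-C7 and 2.63 Å for S8-C2 at the transition state of the substituted carbon at carbon path. C6-C7 has made 19% of its change in bond order, and S8-C2 has made 21% of its change in bond order. S8-C2 and C6-C7 are about equally far along at the transition state of the substituted carbon at carbon path.

Turn now to the substituted carbon at sulfur path, whose transition state shows 2.23 Å for C6-C2 and 2.98 Å for S8-C7 at the transition state of the substituted carbon at sulfur path. There, C6-C2 has made 20% of its change in bond order, and S8-C7 has made 15% of its change in bond order. Looking at the two structures in turn, the transition state is early in both paths.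

Put side by side, the substituted carbon at sulfur path is favoured over the substituted carbon at carbon path, of the paths computed, and the barrier in electronic energy above the separated molecules at ωB97M-V/def2-TZVP//B3LYP-D3(BJ)/def2-SVP in the gas phase of the substituted carbon at carbon path lies 5.3 kcal/mol above that of the substituted carbon at sulfur path. For a second reading of the same two transition states, the barrier in electronic energy above the separated molecules at B3LYP-D3(BJ)/def2-SVP in the gas phase on the substituted carbon at carbon path, 11.8 kcal/mol, is higher than that on the substituted carbon at sulfur path, 5.6 kcal/mol. Comparing the two products, the reaction energy in electronic energy between the separate, relaxed molecules of the two sides at ωB97M-V/def2-TZVP//B3LYP-D3(BJ)/def2-SVP in the gas phase on the substituted carbon at carbon path, -81.5 kcal/mol, is higher than that on the substituted carbon at sulfur path, -84.6 kcal/mol.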